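The molecule `COc1ccc([NH2+:7][BH3-:1])cc1` has a 4-methoxyphenyl group on N7, and `C[Si](C)(C)C[NH2+:7][BH3-:1]` has a (trimethylsilyl)methyl group on the same atom. In each of them N7 also bears H7 and is joined to B1, which bears H1. The partner in both reactions is `FC[CH:9]=[O:6]`, with C9 double-bonded to O6. Written out with its labels, the step of the 4-methoxyphenyl member is `COc1ccc([NH2+:7][BH3-:1])cc1.FC[CH:9]=[O:6]>>COc1ccc([NH:7][BH2:1])cc1.FC[CH2:9][OH:6]`, and that of the (trimethylsilyl)methyl member is `C[Si](C)(C)C[NH2+:7][BH3-:1].FC[CH:9]=[O:6]>>C[Si](C)(C)C[NH:7][BH2:1].FC[CH2:9][OH:6]`. H7-N7 and B1-H1 break, H7-O6 and H1-C9 form, and C9-O6 drops to a single bond. The varied group therefore stands on an atom that loses a bond, N7, and next to another such atom, B1.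

From the structures one would expect the group on N7 to tune how readily H1 leaves boron. The forecaster argued that the transfer of H1 to C9 would limit the barrier. It reasoned that a more electron-rich boron should hand H1 over more cheaply. The forecaster judged the proton half to be the easier one. The (trimethylsilyl)methyl group was expected to push density through nitrogen to boron and make H1 a better hydride. The 4-methoxyphenyl group was thought to draw the nitrogen lone pair into the ring (a mistaken premise, since in the reactant that pair is held in the bond from N7 to B1) and so leave H1 less hydridic. The forecaster concluded that the (trimethylsilyl)methyl member would have the lower barrier and would lie below the other by a clear gap.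

Energies are given in electronic energy at ωB97M-V/def2-TZVP//B3LYP-D3(BJ)/def2-SVP in the gas phase and a barrier is counted from the separated molecules, unless something else is named. As to the order of the two members, the blind forecast that the (trimethylsilyl)methyl member would have the lower barrier does not hold: the barrier in electronic energy above the separated molecules at ωB97M-V/def2-TZVP//B3LYP-D3(BJ)/def2-SVP in the gas phase for the (trimethylsilyl)methyl member, 4.0 kcal/mol, is higher than that for the 4-methoxyphenyl member, 2.0 kcal/mol. The blind forecast of 3.0 kcal/mol for the gap by which the (trimethylsilyl)methyl member would lie below the other, both barriers taken in electronic energy above the separated molecules at ωB97M-V/def2-TZVP//B3LYP-D3(BJ)/def2-SVP in the gas phase, came out 5.0 kcal/mol too large. Between the two members, the barrier in electronic energy above the separated molecules at ωB97M-V/def2-TZVP//B3LYP-D3(BJ)/def2-SVP in the gas phase of the (trimethylsilyl)methyl member lies 2.0 kcal/mol above that of the 4-methoxyphenyl member.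

Now the transition states, one bond at a time. Charges are IAO charges and bond orders are Wiberg bond orders in the IAO basis, at B3LYP-D3(BJ)/def2-SVP. Start at N7, where the group stands, with the two bonds of H7. At the transition state of the 4-methoxyphenyl member, H7-O6 and H7-N7 are about equally far along, and at the transition state of the (trimethylsilyl)methyl member, H7-O6 and H7-N7 are about equally far along. The neighbouring atom B1 brings in the two bonds of H1. At the transition state of the 4-methoxyphenyl member, B1-H1 and H1-C9 are about equally far along, and at the transition state of the (trimethylsilyl)methyl member, B1-H1 and H1-C9 are about equally far along. How do the bonds of the two hydrogens stand against each other? B1-H1 is further along than H7-N7 at the transition state of the 4-methoxyphenyl member, and B1-H1 is further along than H7-N7 at the transition state of the (trimethylsilyl)methyl member. For the bond to carbon, at the transition state of the 4-methoxyphenyl member, H7-N7 is less advanced than H1-C9, and H1-C9 is further along than H7-N7 at the transition state of the (trimethylsilyl)methyl member. Across the whole set of reacting atoms, the two members are about the same in the mean share of their change in bond order that the four forming and breaking bonds have made, the charge on H7, the charge on N7, the charge on B1, the charge on H1, the charge on C9, the charge on O6 and the synchronicity, all at the transition state. As for the position on the path, the transition state is early in both members.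

The step ends at the products, where the reaction energy in electronic energy between the separate, relaxed molecules of the two sides at ωB97M-V/def2-TZVP//B3LYP-D3(BJ)/def2-SVP in the gas phase for the 4-methoxyphenyl member, -29.4 kcal/mol, is lower than that for the (trimethylsilyl)methyl member, -24.6 kcal/mol. Finally, the barrier in electronic energy above the separated molecules at B3LYP-D3(BJ)/def2-SVP in the gas phase for the 4-methoxyphenyl member, -5.8 kcal/mol, is lower than that for the (trimethylsilyl)methyl member, -4.1 kcal/mol.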